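`C[CH:7]=[N+:8]=[N-:4].CC(=O)C1=CC(=O)[CH:5]=[CH:1]C1=O`

Five atoms make up the ring in which the bonds change: C7, N8 and N4 of the diazo compound `C[CH:7]=[N+:8]=[N-:4]`, and C5 and C1 of the quinone `CC(=O)C1=CC(=O)[CH:5]=[CH:1]C1=O`. In the diazo compound C7 carries a methyl group and a hydrogen, N8 bears the formal positive charge and the terminal N4 the formal negative charge. In the quinone C5 and C1 are the two carbons of the ring double bond that has only hydrogens on it; C5 is attached to one carbonyl carbon and C1 to the other, the one that stands next to the carbon bearing the acetyl group. The second double bond of the quinone, which carries the acetyl group, is drawn unchanged on both sides of the equation.

The product `CC(=O)C1=CC(=O)[C@H:5]2[N:4]=[N:8][C@@H:7](C)[C@H:1]2C1=O` shows what has to happen. C7-C1 forms and N4-C5 forms, so a five-membered ring is fused onto the six-membered one. C7-N8 drops to a single bond and C1-C5 drops to a single bond. The formal charges on the two nitrogen atoms are gone in the product, and C7, C1 and C5 have each become carbons with four single bonds.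

The drawn structures leave several things open. How high does the energy stand at the top of the path? Where in the course of the bond changes does that top lie? How long are C7-C1 and N4-C5 there, and what bond orders do they have? Do the changes run in one stage or in several?

To follow the path, two conventions are needed. For the bonding, the bond orders are of Wiberg's kind, in the IAO basis and the charges are IAO charges. For the energies, the level is B3LYP-D3(BJ)/def2-SVP in the gas phase and the energies are given in electronic energy, unless something else is named; a barrier is counted from the complex of the two partners.

The place to look at is the top of the path, with attention to the two gaps between the partners, one at the carbon end of the diazo compound and one at its terminal nitrogen. According to the calculation, at 46% of the stretch of the path in which the bonds change the electronic energy at B3LYP-D3(BJ)/def2-SVP in the gas phase is 12.2 kcal/mol above the complex of the two partners, with C7-C1 at 2.18 Å (bond order 0.38), N4-C5 at 2.28 Å (0.28). As to the location of the saddle point, the transition state lies at 46% of the stretch of the path in which the bonds change. Judged by how far the bond changes have come, the transition state is early.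

The climb from the complex comes out as a 12.2 kcal/mol barrier in electronic energy above the complex of the two partners at B3LYP-D3(BJ)/def2-SVP in the gas phase. A single-point energy on the same geometries yields a 12.8 kcal/mol barrier in electronic energy above the complex of the two partners at ωB97M-V/def2-TZVP//B3LYP-D3(BJ)/def2-SVP in the gas phase.

How does each new bond proceed past the top? For the carbon-carbon bond, C7-C1 reaches half of its change at 51% of the stretch of the path in which the bonds change. For the nitrogen-carbon bond, N4-C5 reaches half of its change at 62% of that stretch. On the course as a whole, along the path the bonds change in one stage.

What remains is the product end of the stretch, where the five-membered ring is about to be complete. The same two distances and their bond orders are the quantities to read, beside the energy relative to the complex. In the computed path, at 99% of the stretch of the path in which the bonds change the electronic energy at B3LYP-D3(BJ)/def2-SVP in the gas phase is 13.5 kcal/mol below the complex of the two partners, with C7-C1 at 1.59 Å (bond order 0.92), N4-C5 at 1.64 Å (0.86).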